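`Br[C:4]#[N+:7][O-:3].O=C1C=CC(=O)[CH:2]=[C:5]1Cl`

Notes to self on the ring where the bonds change: at the saddle point the reacting atoms C4, N7, O3, C5 and C2 form a ring of five atoms. The whole step is `Br[C:4]#[N+:7][O-:3].O=C1C=CC(=O)[CH:2]=[C:5]1Cl>>O=C1C=CC(=O)[C@@H:2]2[C:4](Br)=[N:7][O:3][C@:5]12Cl`. One molecule is `Br[C:4]#[N+:7][O-:3]`, a chain of bromine, C4, N7 and O3, with the formal plus on N7 and the formal minus on O3. The other molecule is `O=C1C=CC(=O)[CH:2]=[C:5]1Cl`, a six-membered ring with two carbonyl groups, in which C5 carries the chlorine and C2 carries a hydrogen.

Reading the bonds off the drawings: C4-C2 forms and O3-C5 forms, two new bonds in the same step. C4-N7 drops to a double bond. C2-C5 drops to a single bond. In the product `O=C1C=CC(=O)[C@@H:2]2[C:4](Br)=[N:7][O:3][C@:5]12Cl` the bromine still stands on C4 and the chlorine still on C5, and a new ring is fused to the old one along C2-C5.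

What stays open after the drawings? How high is the barrier, how much energy is released, and how far does the number depend on the level named with it?

A convention is needed here: what follows is electronic energy at B3LYP-D3(BJ)/def2-SVP in the gas phase wherever nothing else is named, with each barrier counted from the separated molecules. The saddle point and the minima on both sides were optimised at B3LYP-D3(BJ)/def2-SVP, and every other level is a single point on those geometries. For the geometry's own level the calculation finds a barrier of 2.9 kcal/mol in electronic energy above the separated molecules at B3LYP-D3(BJ)/def2-SVP in the gas phase. Across the whole step it has a reaction energy in electronic energy between the separate, relaxed molecules of the two sides at B3LYP-D3(BJ)/def2-SVP in the gas phase that comes to -40.3 kcal/mol.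

Now the other levels, one name at a time. Staying with the same family, the next entry is a barrier of 0.8 kcal/mol in electronic energy above the separated molecules at B3LYP-D3(BJ)/6-31G(d)//B3LYP-D3(BJ)/def2-SVP in the gas phase. As for the shift, set against B3LYP-D3(BJ)/def2-SVP, B3LYP-D3(BJ)/6-31G(d)//B3LYP-D3(BJ)/def2-SVP lowers the barrier, counted from the separated molecules, by 2.1 kcal/mol, both in electronic energy in the gas phase. Next in my list comes a barrier of 9.8 kcal/mol in electronic energy above the separated molecules at B3LYP/6-31G(d)//B3LYP-D3(BJ)/def2-SVP in the gas phase. Here set against B3LYP-D3(BJ)/def2-SVP, B3LYP/6-31G(d)//B3LYP-D3(BJ)/def2-SVP raises the barrier, counted from the separated molecules, by 6.9 kcal/mol, both in electronic energy in the gas phase. The reaction energy belongs beside it, namely a reaction energy in electronic energy between the separate, relaxed molecules of the two sides at B3LYP/6-31G(d)//B3LYP-D3(BJ)/def2-SVP in the gas phase that comes to -37.2 kcal/mol.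

Turning to the next family of names, the entry to note is a barrier of 7.1 kcal/mol in electronic energy above the separated molecules at M06-2X/6-31G(d)//B3LYP-D3(BJ)/def2-SVP in the gas phase. For the difference, set against B3LYP-D3(BJ)/def2-SVP, M06-2X/6-31G(d)//B3LYP-D3(BJ)/def2-SVP raises the barrier, counted from the separated molecules, by 4.2 kcal/mol, both in electronic energy in the gas phase. Its partner entry is a barrier of 11.6 kcal/mol in electronic energy above the separated molecules at M06-2X/def2-TZVP//B3LYP-D3(BJ)/def2-SVP in the gas phase. In this case set against B3LYP-D3(BJ)/def2-SVP, M06-2X/def2-TZVP//B3LYP-D3(BJ)/def2-SVP raises the barrier, counted from the separated molecules, by 8.7 kcal/mol, both in electronic energy in the gas phase.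

One name remains, and it brings a barrier of 5.5 kcal/mol in electronic energy above the separated molecules at PBE0-D3(BJ)/def2-TZVP//B3LYP-D3(BJ)/def2-SVP in the gas phase. To close the list, set against B3LYP-D3(BJ)/def2-SVP, PBE0-D3(BJ)/def2-TZVP//B3LYP-D3(BJ)/def2-SVP raises the barrier, counted from the separated molecules, by 2.6 kcal/mol, both in electronic energy in the gas phase. Outside that comparison, ωB97M-V/def2-TZVP, which benchmarks usually find more accurate, gives this step a barrier of 8.0 kcal/mol and a reaction energy of -48.6 kcal/mol on the same geometries.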